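`Cl[C:1]1=[CH:3][CH:6]=[CH:7]C1.[CH2:2]=[CH2:4]`

The ring in which the bonds change holds six reacting atoms at the saddle point, C1, C3, C6, C7, C4 and C2, in the reaction `Cl[C:1]1=[CH:3][CH:6]=[CH:7]C1.[CH2:2]=[CH2:4]>>Cl[C@@:1]12C[C@@H:7]([CH:6]=[CH:3]1)[CH2:4][CH2:2]2`. The step drawn here, read from left to right, is a Diels-Alder reaction. The diene `Cl[C:1]1=[CH:3][CH:6]=[CH:7]C1` is a five-membered carbon ring with double bonds C1-C3 and C6-C7, joined by the single bond C3-C6; an unlabelled methylene group closes the ring between C7 and C1. C1 carries the chlorine, while C3, C6 and C7 carry one hydrogen each. The partner, ethene `[CH2:2]=[CH2:4]`, has the double bond C2-C4, with two hydrogens on each carbon. C1-C2 forms, and C7-C4 forms. C1-C3 drops to a single bond, C6-C7 drops to a single bond, C2-C4 drops to a single bond, and C3-C6 rises to a double bond. The product `Cl[C@@:1]12[CH:3]=[CH:6][C@@H:7]([CH2:4][CH2:2]1)C2` is bicyclic, with the methylene as the bridge between C1 and C7; C1 now bears chlorine and C2, and C7 bears hydrogen and C4. In this class two molecules meet at the saddle point; its barriers here are measured from the separated molecules, at B3LYP-D3(BJ)/def2-SVP, gas phase, on that level's own geometries and harmonic frequencies. To the electronic barrier is added the change in zero-point energy, the energy that a molecule's vibrations keep even at absolute zero. This step has an electronic barrier of 12.8 kcal/mol; with zero-point energy it stands at 15.2 kcal/mol: a correction of +2.4 kcal/mol. +1.7 kcal/mol is the median correction over 3,922 of the class's steps, and +1.3 kcal/mol to +2.1 kcal/mol holds four in five of them; the step told here lies over that range. A margin of 0.4 kcal/mol around the electronic barrier plus 1.7 kcal/mol took in at least four in five of these steps: keep it for a further step. 12.8 kcal/mol plus 1.7 kcal/mol makes 14.5 kcal/mol; computed: 15.2 kcal/mol; the gap, 0.7 kcal/mol, lies outside the margin.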